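Which bonds change in the reaction below, and how high is its barrier?

The reactant `CC(C)[n:2]1[n:7][c:4](-c2ccccc2)[o:3][c:6]1=O` carries an isopropyl group on N2 and a phenyl group on C4, and C6 bears a doubly bonded oxygen outside the ring, an atom without a label. O3 and N7 carry no group. The reaction as drawn is `CC(C)[n:2]1[n:7][c:4](-c2ccccc2)[o:3][c:6]1=O>>CC(C)[N-:2][N+:7]#[C:4]c1ccccc1.O=[C:6]=[O:3]`. The step drawn here, read from left to right, is a loss of carbon dioxide from a 1,3,4-oxadiazol-2(3H)-one to a nitrile imine.

The reactant is a five-membered ring. Its atoms run N2, N7, C4, O3, C6, with C6 bonded back to N2. C6 therefore stands between N2 and O3, and C4 stands between N7 and O3. No atom of the reactant carries a formal charge.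

Two bonds break, and both lie in the ring. C4-O3 breaks. N2-C6 breaks. Each of these bonds ends at a ring carbon, C4 in one case and C6 in the other. The atoms C6 and O3 are neighbours in the ring, and they leave it as one unit along with the unlabelled oxygen on C6. The atoms N2, N7 and C4 remain linked as an open chain, with the isopropyl group at one end and the phenyl group at the other.

C6-O3 rises to a double bond, which makes C6 the centre of carbon dioxide, doubly bonded to both of its oxygens. C4-N7, a double bond in the ring as drawn, is a triple bond in the open product. N7-N2 is drawn as a single bond on both sides of the arrow. The new chain bears a formal negative charge on N2 and a formal positive charge on N7.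

B3LYP-D3(BJ)/def2-SVP, gas phase, for energies, geometries and harmonic frequencies alike; in this class one molecule passes through the saddle point, and both barriers count from the reactant at its lowest located minimum. Zero-point energy is what a molecule's vibrations keep at absolute zero; a barrier takes in its change from starting point to saddle point. This reaction's barrier: 54.3 kcal/mol in electronic energy, 51.3 kcal/mol with zero-point energy; the correction is -3.0 kcal/mol. Four in five of 83 counted reactions of the class show a correction from -3.6 kcal/mol to -3.0 kcal/mol, median -3.3 kcal/mol. For a further reaction of the class: its electronic barrier less 3.3 kcal/mol, margin 0.3 kcal/mol: enough in at least four of five counted reactions. What the median correction gives here, 51.0 kcal/mol, misses the computed 51.3 kcal/mol by 0.3 kcal/mol: inside the margin.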